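Start with what you can read off the drawing, the groups on and next to the reacting atoms: `C=[N:7][CH2:3][CH:1](N)[OH:6]>>C=[N:7][CH:1](N)[CH2:3][OH:6]`. What changes in this step is this: a carbon-nitrogen bond forms, a carbon-oxygen bond forms, a carbon-nitrogen bond breaks and a carbon-oxygen bond breaks; the class of this step holds steps that start from one molecule, taken from two public data sets and computed anew, that share one pattern of such changes with it. Membership goes by the changing bonds and by which of them share an atom, not by what else the molecule bears; the largest member has 9 non-hydrogen atoms.

What do you see in the reactant? Read it from the left. A terminal methylene carbon is joined by a double bond to N7, and N7 has a single bond to C3. C3 is a methylene carbon with two hydrogens, and it is bonded to C1. C1 carries an amino group, the hydroxyl oxygen O6 and one hydrogen. No atom in the drawing has a formal charge.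

Which atoms react? There are four: C1, C3, N7 and O6. Which bonds are lost? C1-O6 breaks, and C3-N7 breaks. Which are new? C1-N7 forms, and C3-O6 forms. What do these atoms make at the saddle point? There the four reacting atoms form a ring of four atoms.

And what is new in the product? C1 now bears N7 beside its amino group, which gives it two nitrogen atoms, and C3 now bears the hydroxyl oxygen O6.

B3LYP-D3(BJ)/def2-SVP, gas phase, for energies, geometries and harmonic frequencies alike; in this class one molecule passes through the saddle point, and both barriers count from the minimum at the reactant end of the path. Vibrations keep half a quantum each even at absolute zero: the zero-point energy; its change on the way to the saddle point goes into the barrier. This step's barrier is 87.6 kcal/mol in electronic energy and 83.4 kcal/mol with zero-point energy: a correction of -4.2 kcal/mol. 104 steps of the class are counted: their median correction is -4.0 kcal/mol, and four of five run from -4.6 kcal/mol to -2.8 kcal/mol; this step's correction lies inside that range. On a further step of the class take 4.0 kcal/mol off the electronic barrier and keep a margin of 1.2 kcal/mol: that held in at least four of five counted steps. Here: 87.6 kcal/mol less 4.0 kcal/mol leaves 83.6 kcal/mol, against 83.4 kcal/mol computed: 0.2 kcal/mol apart, inside the margin.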